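`[N-:5]=[N+:6]=[O:1].CC(C)/[CH:4]=[CH:2]\C`

Start with what sits on the two alkene carbons, because that is what a bench chemist looks at when planning a reaction. C4 carries an isopropyl group and C2 carries a methyl group. Each of the two carbons also keeps one hydrogen, and the alkene is drawn with the methyl and the isopropyl group on the same side of the double bond. The other partner is a chain of three atoms with no hydrogen on it: N5 at one end, N6 in the middle and O1 at the other end. As drawn, N5 holds a formal minus charge, N6 a formal plus charge, and O1 no formal charge. The reaction as drawn is `[N-:5]=[N+:6]=[O:1].CC(C)/[CH:4]=[CH:2]\C>>CC(C)[C@H:4]1[O:1][N:6]=[N:5][C@H:2]1C`.

The step drawn here, read from left to right, is a 1,3-dipolar cycloaddition of nitrous oxide to an alkene.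

Reading the two sides against each other, two new bonds appear. O1-C4 forms, which ties the oxygen end of the chain to the carbon with the isopropyl group. N5-C2 forms, which ties the nitrogen end of the chain to the carbon with the methyl group. C4-C2 drops to a single bond, and O1-N6 drops to a single bond. The product is a five-membered ring that runs O1, N6, N5, C2, C4, with a double bond between the two nitrogens. C2 and C4 are both drawn as stereocentres in it, and the methyl and isopropyl groups stay outside the ring on these neighbouring carbons.

Two ground rules for reading the path: what follows is electronic energy at B3LYP-D3(BJ)/def2-SVP in the gas phase, with each barrier counted from the complex of the two partners, wherever nothing else is named. Also, by bond order is meant the Wiberg bond order in the IAO basis.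

Now look at the gaps between O1 and C4 and between N5 and C2: once 23% of the stretch of the path in which the bonds change lies behind, the electronic energy at B3LYP-D3(BJ)/def2-SVP in the gas phase has come to 22.6 kcal/mol above the complex of the two partners; O1-C4 measures 2.31 Å (bond order 0.14), N5-C2 measures 2.23 Å (0.19).

Where does the transition state lie? The transition state comes at 44% of the stretch of the path in which the bonds change. Judged by how far the bond changes have come, the transition state is early. The path has a single stage.

How high is the barrier for this step? The calculation gives a barrier of 26.4 kcal/mol in electronic energy above the complex of the two partners at B3LYP-D3(BJ)/def2-SVP in the gas phase. Right beside it stands a barrier of 30.5 kcal/mol in electronic energy above the complex of the two partners at ωB97M-V/def2-TZVP//B3LYP-D3(BJ)/def2-SVP in the gas phase.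

Back to O1-C4 and N5-C2 on the other side of the barrier: once 76% of the stretch of the path in which the bonds change lies behind, the electronic energy at B3LYP-D3(BJ)/def2-SVP in the gas phase has come to 15.4 kcal/mol above the complex of the two partners; O1-C4 measures 1.85 Å (bond order 0.64), N5-C2 measures 1.68 Å (0.81).

The point at 76% of that stretch is not the path's end: its energy stands 20.5 kcal/mol above the minimum at the product end of the path. The step comes with a -5.1 kcal/mol reaction energy in electronic energy between the minima at the two ends of the path at B3LYP-D3(BJ)/def2-SVP in the gas phase.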